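Which bonds change in this step, and what can its barrier tell me about a further step of the same kind?

Start with the groups that sit on the reacting atoms in the drawing: `[CH3:7][OH:3].CC(C)/[CH:5]=[N:6]/C>>[CH2:7]=[O:3].CC(C)[CH2:5][NH:6]C`. The step drawn here, read from left to right, is an uncatalysed transfer of two hydrogens from an alcohol to an imine. The alcohol is methanol: C7 carries three hydrogens, one of them H7, and O3 carries H3. In the imine, C5 bears an isopropyl group and one hydrogen, and N6 bears a methyl group. H7 passes from C7 to C5: H7-C7 breaks and H7-C5 forms. H3 passes from O3 to N6: O3-H3 breaks and H3-N6 forms. C7-O3 rises to a double bond, giving formaldehyde. C5-N6 drops to a single bond, giving a secondary amine in which C5 is a methylene carbon and N6 bears the former H3.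

The structures are the gas-phase ones throughout, and a solvent model is laid on them in single-point calculations; every barrier here is an electronic energy at B3LYP-D3(BJ)/def2-SVP; as its zero a barrier has the separated molecules. For this step a barrier of 19.3 kcal/mol in the gas phase stands beside one of 20.2 kcal/mol in a conductor-like polarizable continuum model of acetonitrile; that makes a shift of +0.9 kcal/mol. In the class as counted, 167 steps, the median shift of the barrier is +1.3 kcal/mol; eight of ten lie between +0.6 kcal/mol and +1.9 kcal/mol; this step, itself counted, lies within that span. For a further step that belongs to this class, add 1.3 kcal/mol to its barrier in the gas phase to estimate the one in the conductor-like model of acetonitrile, in most cases within 0.7 kcal/mol (so far does the span reach from its median); the margin tells how well the one medium's barrier can stand in for the other's, nothing on the continuum model's accuracy; more than half of the median shift is margin here (0.7 kcal/mol of 1.3 kcal/mol): the direction carries to a further step, the size much less so. For the step at hand, 19.3 kcal/mol plus 1.3 kcal/mol gives 20.6 kcal/mol; computed in the conductor-like model of acetonitrile, the barrier is 20.2 kcal/mol; the gap, 0.4 kcal/mol, lies inside the margin; had nothing been added, 0.9 kcal/mol would lie between the two.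

How often such an estimate holds was counted on some computed cases of the class; for further cases it may hold less often.

With the geometries unchanged, a better level, ωB97M-V/def2-TZVP, gives this step a gas-phase barrier of 29.5 kcal/mol.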